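`COC(=O)[C@@]1(OC(C)=O)C[C@@:7]2(C)[N:1]=[N:3][C@@H:2]1[N:9]=[N:5]2`

Notes on this step, structures before anything else. C7 carries a methyl group and a ring methylene, and it is bonded to N1 and N5. C2 carries a hydrogen, is bonded to N3 and N9, and sits next to the quaternary ring carbon that bears the ester group and the acetate group. That quaternary carbon is also joined to the methylene on C7. Two bridges link C7 and C2: N1-N3 and N5-N9, each drawn as a double bond.

The reaction as drawn: `COC(=O)[C@@]1(OC(C)=O)C[C@@:7]2(C)[N:1]=[N:3][C@@H:2]1[N:9]=[N:5]2>>COC(=O)[C@@]1(OC(C)=O)C[C:7](C)=[N:1][N:3]=[CH:2]1.[N:9]#[N:5]`

The step drawn here, read from left to right, is a retro-Diels-Alder loss of dinitrogen from the bicyclic adduct of an azine and an alkene.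

Reading the two sides: C7-N5 and N9-C2 break, and N5 and N9 leave as dinitrogen. C7-N1 and C2-N3 rise to double bonds, N3-N1 drops to a single bond, and N5-N9 becomes the triple bond of dinitrogen.

The forecaster reasoned that the new triple bond would supply a large driving force. It reasoned that so stable a departing fragment should pull the barrier below those of reactions that release an alkene. The forecaster argued that the remaining bridge would already hold the electrons in the right places. The forecaster reasoned that the fully substituted C7 would stabilise partial radical or cationic character better than C2. C7-N5 should then lengthen first, with N9-C2 following behind the transition state. That picture would give a concerted path in two stages through a single saddle. A strongly downhill reaction should have no late transition state. One bond well stretched and the other barely begun would put it central.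

Note to self: what follows is electronic energy at B3LYP-D3(BJ)/def2-SVP in the gas phase wherever nothing else is named, with each barrier counted from the minimum at the reactant end of the path, and bond orders are Wiberg bond orders in the IAO basis and charges are IAO charges.

The two bonds to watch are C7-N5 and N9-C2. 1% into the stretch of the path in which the bonds change, the electronic energy at B3LYP-D3(BJ)/def2-SVP in the gas phase stands at 1.5 kcal/mol above the minimum at the reactant end of the path; C7-N5 is 1.54 Å long (bond order 0.90), N9-C2 is 1.53 Å long (0.92).

Where does the transition state lie? The transition state comes at 29% of the stretch of the path in which the bonds change. On placement along the path, the blind forecast that the transition state would be central holds: judged by how far the bond changes have come at the transition state, 41% on average (under 40% early, over 60% late), the transition state is central; the per cent of the stretch says where it lies on the way, which is another measure.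

The calculation puts the climb at a barrier of 11.2 kcal/mol in electronic energy above the minimum at the reactant end of the path at ωB97M-V/def2-TZVP//B3LYP-D3(BJ)/def2-SVP in the gas phase. For the path itself the climb is a barrier of 8.4 kcal/mol in electronic energy above the minimum at the reactant end of the path at B3LYP-D3(BJ)/def2-SVP in the gas phase. The blind forecast of 27.0 kcal/mol for the barrier in electronic energy above the minimum at the reactant end of the path at B3LYP-D3(BJ)/def2-SVP in the gas phase was 18.6 kcal/mol too high.

Do C7-N5 and N9-C2 change one after the other? The blind forecast that C7-N5 would change before N9-C2 along the path does not hold: along the path C7-N5 and N9-C2 change together. C7-N5 is half changed at 34% of the stretch of the path in which the bonds change, and N9-C2 is half changed at 35% of that stretch. The blind forecast that the path would run in two stages does not hold: the path has a single stage.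

Now C7-N5 and N9-C2 once again. 76% into the stretch of the path in which the bonds change, the electronic energy at B3LYP-D3(BJ)/def2-SVP in the gas phase stands at 12.2 kcal/mol below the minimum at the reactant end of the path; C7-N5 is 2.28 Å long (bond order 0.10), N9-C2 is 2.25 Å long (0.11).

At 76% of that stretch the path is not yet at its end: the energy there lies 24.5 kcal/mol above the minimum at the product end of the path. The whole step comes to a reaction energy of -36.7 kcal/mol in electronic energy between the minima at the two ends of the path at B3LYP-D3(BJ)/def2-SVP in the gas phase.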